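What has to happen to the bonds in `CC[C@@:5]1(c2ccc(F)cc2)[CH2:3][C:4](=O)[O:8]1>>CC[C:5](c1ccc(F)cc1)=[O:8].O=[C:4]=[CH2:3]`, and what comes out of it?

C3-C5 and O8-C4 are the two bonds that have to break, and they lie on opposite sides of the ring. The step drawn here, read from left to right, is a [2+2] cycloreversion of a beta-lactone to a ketene and a carbonyl compound.

Let us take the molecules one at a time. The reactant is a beta-lactone, a four-membered ring with an ester group built into it. Going round, C5 is joined to C3, C3 to the carbonyl carbon C4, C4 to the ring oxygen O8, and O8 back to C5. C4 carries the carbonyl oxygen outside the ring, and C3 is a methylene carbon with two hydrogens. C5 is a stereocentre: beside its two ring bonds it bears an ethyl group and a para-fluorophenyl group.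

With C3-C5 and O8-C4 gone, the ring opens into two molecules. The one holding C3 and C4 is the ketene `[CH2:3]=[C:4]=O`. C3-C4 rises to a double bond, and C4 is now doubly bonded to both C3 and its oxygen. The one holding C5 and O8 is the carbonyl compound `CC[C:5](=[O:8])c1ccc(F)cc1`. C5-O8 rises to a double bond. These two double bonds are what is new on the product side, each on a pair of atoms already joined in the ring. C5 now has three neighbours, O8, the ethyl group and the para-fluorophenyl group, and the stereocentre drawn at C5 is gone.

A reaction energy is the difference between the separate, relaxed molecules of the two sides; both levels are run on one set of geometries, from B3LYP-D3(BJ)/def2-SVP; the comparison is of electronic energies in the gas phase. At B3LYP-D3(BJ)/def2-SVP this step's reaction energy is 25.2 kcal/mol; at B3LYP-D3(BJ)/def2-TZVP it is 19.6 kcal/mol, a shift of -5.6 kcal/mol. In this class, with 167 steps counted, the shift has its median at -5.9 kcal/mol; -7.3 kcal/mol to -5.4 kcal/mol holds eight of ten; this step is among those counted and lies inside that span. As to a further step of the class, the reaction energy at B3LYP-D3(BJ)/def2-TZVP is estimated as the one at B3LYP-D3(BJ)/def2-SVP less 5.9 kcal/mol, with a margin of 1.4 kcal/mol, as far as that span reaches from the median; the margin tells how well the one level can stand in for the other in this class, not how accurate either is. This step by the rule: 25.2 kcal/mol less 5.9 kcal/mol comes to 19.3 kcal/mol; the calculation at B3LYP-D3(BJ)/def2-TZVP has 19.6 kcal/mol, 0.3 kcal/mol away, inside the margin. With the geometries unchanged, a better level, ωB97M-V/def2-TZVP, gives this step a reaction energy of +26.7 kcal/mol.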